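Let us begin with what is drawn on the board: `C1(CCCN1C(CC[C@@H]([CH:4]=[CH2:9])N)=O)=O.C1CCCC(C1)[C:2]#[N+:6][O-:8]>>C1CCCCC1[C:2]1[CH2:9][C@@H:4]([C@@H](N)CCC(N2C(CCC2)=O)=O)[O:8][N:6]=1`. On the left stands the substrate, a terminal alkene in which C4 is the substituted carbon and C9 the methylene end. C4 carries the carbon that bears the amine. From that carbon a chain of two methylene groups runs to a carbonyl group on the nitrogen of a five-membered lactam. Beside it we draw the cyclohexyl nitrile oxide: C2 carries the cyclohexyl ring and is triple-bonded to N6, and N6 bears O8 with its negative charge. In the product C9 is bonded to C2 and C4 is bonded to O8, so a ring closes. There C9-C4 is drawn as a single bond and C2-N6 as a double bond.

The reaction is a cycloaddition of a nitrile oxide to a terminal alkene.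

Before we look at any result, let us retell a blind forecast. The forecaster was given the drawings, the changing bonds, the method and what was asked, but no number. The forecaster reasoned that both new bonds should form in one step, at unequal rates. It reasoned that carbon orbitals should overlap well at longer range. The forecaster expected the carbon-carbon contact to be the shorter one at the saddle point. It argued that the bending of the nitrile oxide at C2 would drive the approach. The forecaster judged the alkene to be unactivated. It expected the amine and the carbonyl groups to hold the two partners to each other. The forecaster reasoned that part of that binding would have to be given up, and that this should raise the barrier. It concluded with a figure for the barrier and a length for each forming bond.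

So how high is this step? OrbMol v2 (a neural network potential) yielded both energies and geometries. The potential stands in for ωB97M-V/def2-TZVPD. A small network taught on similar steps at the potential's target DFT level corrected both geometries and energies. For the energies on this board, we note that counting starts at the partners' complex, in gas-phase electronic energy. The computation finds an activation barrier of 15.7 kcal/mol. The blind forecast of 14.0 kcal/mol for the barrier proved 1.7 kcal/mol too low. For the step as a whole we write down a reaction energy that comes to -46.1 kcal/mol from one end of the path to the other. The barrier starts from one arrangement and conformer of the partners, and a lower one is not ruled out.

Now we turn to the structure of the saddle point. GFN2-xTB yielded charges and Wiberg bond orders. Of the bonds present in the reactants, the saddle point shows C9-C4 with a bond order of 1.70 in the transition structure, beside C2-N6 with a bond order of 2.12 and N6-O8 with a bond order of 1.35. For the new contacts we read C9-C2 with a bond order of 0.26 and C4-O8 with a bond order of 0.18.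

Let us put the product beside this picture, where we find C9-C2 of length 1.51 Å at the product end of the path and C4-O8 measuring 1.45 Å in the path's last minimum. Back at the transition state, the computed structure has C9-C2 of length 2.19 Å in the transition state. The forecast of 2.25 Å for C9-C2 came out 0.06 Å too long. For the carbon-oxygen contact in that same structure, we have C4-O8 of length 2.31 Å in the transition state. The guess of 2.45 Å for C4-O8 was 0.14 Å too long.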